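Look at the drawing and at what sits around the reacting atoms: `Clc1cc[c:4](cc1)[CH2:2]c1nc(-c2ccc(c(O)c2)O)on1.C1(c2c(cccc2)C([N:9]1[O:3])=O)=O>>c1c(c(O)cc(-c2onc([CH:2][c:4]3ccc(cc3)Cl)n2)c1)O.[N:9]1([OH:3])C(=O)c2ccccc2C1=O`. In the substrate, C2 is a methylene carbon carrying H2. It is bonded to C4 of the para-chlorophenyl ring on one side and to a carbon of the oxadiazole ring on the other. In the phthalimide oxyl, O3 sits on N9, and N9 is bonded to the two carbonyl carbons of the imide ring. What has to change? C2-H2 breaks and H2-O3 forms, so the hydrogen passes from carbon to oxygen. The drawing shows a hydrogen atom transfer to the phthalimide N-oxyl radical.

What can you reason out from the drawing alone? The forecaster was given the structures, the changing bonds, the method and the questions, but no number. The forecaster reasoned that the oxygen radical should gain a strong oxygen-hydrogen bond and cleave a doubly activated carbon-hydrogen bond. The forecaster expected the radical at C2 to spread into the chlorophenyl ring through C4 and into the carbon-nitrogen pi system of the heteroaromatic ring. The forecaster argued that the electron-withdrawing oxadiazole should weaken the polar match with the electrophilic oxyl. It thought that this should offset part of the gain from delocalisation. The forecaster assumed that zero-point loss and stiffening at the saddle point would roughly cancel in the free energy. The forecaster pictured a transition state close to symmetric in progress.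

So how far are the two bonds stretched? For scale, you have a C2-H2 distance of 1.09 Å in the path's first minimum and an H2-O3 distance of 0.97 Å at the end of the path. The computed saddle point shows H2-O3 at 1.24 Å and C2-H2 at 1.32 Å. The forecast of 1.25 Å for H2-O3 was 0.01 Å too long. As for the breaking bond, the forecast of 1.28 Å for C2-H2 was 0.04 Å too short.

Two neighbouring bonds deserve a look as well. Take C2-C4, the link to the ring: you find C2-C4 of length 1.51 Å at the reactant end of the path, a C2-C4 distance of 1.47 Å at the saddle point and a C2-C4 distance of 1.42 Å at the path's product end. On the imide side you find an N9-O3 length of 1.25 Å in the path's first minimum, an N9-O3 distance of 1.32 Å at the saddle point and an N9-O3 distance of 1.36 Å at the path's end.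

Now, how high is the barrier? Barriers count from the partners' complex, as gas-phase free energy (low modes treated after Grimme, 1 atm and 298 K). Both geometries and energies were taken from OrbMol v2, a neural network potential. The potential imitates ωB97M-V/def2-TZVPD. A small network taught on like steps at the potential's target DFT level adjusted the electronic energies and left the geometries unchanged. The climb comes out as an activation barrier of 23.1 kcal/mol. The blind guess of 12.0 kcal/mol for the barrier turned out 11.1 kcal/mol too low. The barrier starts from a single arrangement and conformer of the partners, and a lower one is not ruled out.

And where does the step finish? Last comes a 4.4 kcal/mol reaction energy, between the two end minima, with the products together as one complex. Not drawn is a hydrogen bond at the start, from a hydroxyl hydrogen of the substrate that stays on its atom to a carbonyl oxygen of the phthalimide oxyl (two bonds from N9). Thermal terms come from the uncorrected potential.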